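Start with what is drawn. The reactant `FC(F)[c:12]1[cH:8][cH:11][cH:2][c:9]([O:7][CH2:10][CH:5]=[CH2:6])[cH:4]1` is a benzene ring carrying two groups. An allyl ether hangs on C9 through O7, with the chain running O7, C10, C5 and then the terminal methylene C6. A difluoromethyl group sits on C12. Between C9 and C12 lies a single ring carbon, C4, which bears a hydrogen. C4 is therefore flanked by the oxygen-bearing carbon on one side and the carbon with the difluoromethyl group on the other. In the product `FC(F)[C:12]1=[CH:8][CH:11]=[CH:2][C:9](=[O:7])[C@H:4]1[CH2:6][CH:5]=[CH2:10]` the allyl chain has turned end for end. The bond C4-C6 forms, and the bond O7-C10 breaks. C9-O7 rises to a double bond, and so does C10-C5, while C5-C6 drops to a single bond. C4 ends up with four different neighbours, and the ring is drawn as a dienone. The transition state has the chair shape.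

What would one say from the structures alone? The forecaster reasoned that this would be a single cyclic shift through one transition state, with no intermediate on the way. It reasoned that the aryl-oxygen fragment should be well stabilised as it departs, so that the carbon-oxygen bond would stretch while the new carbon-carbon bond would still be long. The forecaster thought that the product should lie above the reactant in energy, since the ring gives up its benzene character, and it expected the transition state to be central. For the barrier, the forecaster argued that the difluoromethyl group would matter electronically only by a weak inductive pull. It expected the presence of that group next to C4 to push the barrier above that of the parent ether.

Now follow the path itself. Two conventions come beforehand: the level is B3LYP-D3(BJ)/def2-SVP in the gas phase and the energies are given in electronic energy, unless something else is named; a barrier is counted from the minimum at the reactant end of the path. Also, by bond order is meant the Wiberg bond order in the IAO basis, by charge the IAO charge.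

On the way up, the thing to watch is the ether linkage against the gap between ring and chain end: at 27% of the stretch of the path in which the bonds change the electronic energy at B3LYP-D3(BJ)/def2-SVP in the gas phase is 23.9 kcal/mol above the minimum at the reactant end of the path, with C4-C6 at 2.46 Å (bond order 0.12), O7-C10 at 1.79 Å (0.65).

Where is the top? In the calculation, the transition state lies at 55% of the stretch of the path in which the bonds change. The climb to it comes out as a barrier of 31.6 kcal/mol in electronic energy above the minimum at the reactant end of the path at B3LYP-D3(BJ)/def2-SVP in the gas phase. A single-point energy on the same geometry yields a barrier of 38.2 kcal/mol in electronic energy above the minimum at the reactant end of the path at ωB97M-V/def2-TZVP//B3LYP-D3(BJ)/def2-SVP in the gas phase. As to the height, the blind forecast of 32.0 kcal/mol for the barrier in electronic energy above the minimum at the reactant end of the path at B3LYP-D3(BJ)/def2-SVP in the gas phase lies 0.4 kcal/mol over the calculated value and counts as a hit. The blind forecast that the transition state would be central holds: judged by how far the bond changes have come, the transition state is central.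

Past the top, look at the same two distances again, now with the chain end close to C4: at 73% of the stretch of the path in which the bonds change the electronic energy at B3LYP-D3(BJ)/def2-SVP in the gas phase is 28.4 kcal/mol above the minimum at the reactant end of the path, with C4-C6 at 1.98 Å (bond order 0.61), O7-C10 at 2.31 Å (0.13).

How do the two bonds share the work? O7-C10 reaches half of its change at 40% of the stretch of the path in which the bonds change, and C4-C6 reaches half of its change at 62% of that stretch. Now the sequence. The blind forecast that O7-C10 would change before C4-C6 along the path holds: along the path O7-C10 changes before C4-C6.

What remains is the outline of the whole path from ether to dienone: the forecast that the path would run in one stage holds: the path runs in one stage.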